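`C[CH:1](C)[S:7][S@@:6](C#N)=[O:8]`

Two methyl groups and a hydrogen, H1, sit on the carbon C1 of the reactant, the cyano group and an oxygen, O8, sit on the sulfur S6, and a second sulfur, S7, joins C1 to S6. The step as drawn is `C[CH:1](C)[S:7][S@@:6](C#N)=[O:8]>>C[C:1](C)=[S:7].N#C[S:6][OH:8]`. The step drawn here, read from left to right, is a syn elimination of a thiosulfinate over five centres, giving a thiocarbonyl compound and a sulfenic acid.

The drawing fixes what has to change. H1 moves from C1 to O8, so H1-O8 forms and H1-C1 breaks; S7-S6 breaks as well, and the reactant comes apart into two molecules. On the right-hand side C1-S7 rises to a double bond and S6-O8 drops to a single bond. The two methyl groups stay on C1 and the cyano group stays on S6. S6 is drawn as a stereocentre, and in the sulfenic acid on the right it carries the cyano group and O8, with the former H1 now on O8. At the transition state the five atoms C1, S7, S6, O8 and H1 form a ring. The structures leave open where on the path the transition state stands, what the three forming and breaking bonds look like there and how high the barrier is.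

In what follows, the level is B3LYP-D3(BJ)/def2-SVP in the gas phase, the energies are given in electronic energy and a barrier is counted from the minimum at the reactant end of the path, unless something else is named. Further, by bond order is meant the Wiberg bond order in the IAO basis. The path runs in one stage. Along that path the bonds to read are H1-O8, H1-C1 and S7-S6. For these three, 23% into the stretch of the path in which the bonds change, the electronic energy at B3LYP-D3(BJ)/def2-SVP in the gas phase stands at 5.4 kcal/mol above the minimum at the reactant end of the path; H1-O8 is 1.77 Å long (bond order 0.09), H1-C1 is 1.11 Å long (0.84), S7-S6 is 2.37 Å long (0.65).

Where on the path does the transition state lie? 66% of the stretch of the path in which the bonds change lies before the transition state. What do H1-O8, H1-C1 and S7-S6 look like at that point? 66% into the stretch of the path in which the bonds change, the electronic energy at B3LYP-D3(BJ)/def2-SVP in the gas phase stands at 14.6 kcal/mol above the minimum at the reactant end of the path; H1-O8 is 1.31 Å long (bond order 0.38), H1-C1 is 1.29 Å long (0.49), S7-S6 is 2.62 Å long (0.37). How far have the three bonds come at the transition state? Early or late is judged here by the bond orders: on average the three forming and breaking bonds have come 49% of their way at the transition state (early under 40%, late over 60%), which makes it central; the place on the way, in per cent of the stretch, is a second measure.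

How high is the barrier? The calculation finds a barrier that comes to 14.6 kcal/mol above the minimum at the reactant end of the path, in electronic energy at B3LYP-D3(BJ)/def2-SVP in the gas phase. Beside it stands a barrier that comes to 27.8 kcal/mol above the minimum at the reactant end of the path, in electronic energy at ωB97M-V/def2-TZVP//B3LYP-D3(BJ)/def2-SVP in the gas phase.

On the product side of the transition state, H1-O8, H1-C1 and S7-S6 remain the bonds to read. There, 96% into the stretch of the path in which the bonds change, the electronic energy at B3LYP-D3(BJ)/def2-SVP in the gas phase stands at 1.5 kcal/mol above the minimum at the reactant end of the path; H1-O8 is 0.99 Å long (bond order 0.77), H1-C1 is 1.85 Å long (0.08), S7-S6 is 2.78 Å long (0.11). The path goes on beyond the point at 96% of that stretch: the energy there is still 16.2 kcal/mol above the minimum at the product end of the path. The step carries a -14.7 kcal/mol reaction energy between the minima at the two ends of the path, in electronic energy at B3LYP-D3(BJ)/def2-SVP in the gas phase. A basis as small as def2-SVP describes oxidised sulfur poorly. This step's reaction energy is better taken from ωB97M-V/def2-TZVP, which on the same geometries gives -3.8 kcal/mol.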